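`N#C[C:2]1=[C:6](C(F)(F)F)[C@@H:7]2O[C@H:4]1[CH:9]=[CH:3]2`

The cyano group stands on C2, next to the bridgehead carbon C4, and the trifluoromethyl group stands on C6, next to the bridgehead carbon C7, in the step drawn as `N#C[C:2]1=[C:6](C(F)(F)F)[C@@H:7]2O[C@H:4]1[CH:9]=[CH:3]2>>N#C[c:2]1[c:6](C(F)(F)F)[cH:7]o[cH:4]1.[CH:3]#[CH:9]`. The step drawn here, read from left to right, is a retro-Diels-Alder loss of an alkyne from a 7-oxanorbornadiene to a furan. The reactant is one bicyclic molecule. An oxygen bridge links C4 and C7, and each of these two bridgehead carbons carries one hydrogen. Two carbon bridges link them as well. One is the substituted pair C2 and C6, joined by a double bond; the other is the pair C9 and C3, also joined by a double bond, with one hydrogen on each carbon. On the product side stand two separate molecules. One is the furan, whose ring is made of C2, C6, C7, C4 and the oxygen. The other is acetylene, made of C3, C9 and their two hydrogens. Two bonds break: C7-C3 and C4-C9, the two links that tie the C3 and C9 pair to the rest of the reactant. No bond joins atoms that were apart in the reactant, and what is new on the product side lies in bonds already present. C7-C6 rises to a double bond and C2-C4 rises to a double bond, while C6-C2 drops to a single bond. C9-C3 becomes a triple bond. The level is B3LYP-D3(BJ)/def2-SVP in the gas phase, for geometries and harmonic frequencies too; both reaction energies are taken between the separate, relaxed molecules of the two sides, the reactant side's energy being taken off the product side's; the class is one in which one molecule becomes two; free energies are for ideal gases at 298.15 K, each species at 1 atm. In electronic energy the reaction energy is 16.1 kcal/mol, in free energy 1.0 kcal/mol: this step's correction comes to -15.1 kcal/mol. -12.5 kcal/mol is the entropy term by itself: splitting one molecule into two trades vibration for translation and rotation; zero-point energy and thermal enthalpy make up the other -2.6 kcal/mol of the correction. Across all classes, over 8,144 computed steps in which one molecule becomes two (none larger than 24 non-hydrogen atoms), the median of the corrections is -15.1 kcal/mol and four in five fall between -17.1 kcal/mol and -13.3 kcal/mol; for a similar step of a class not counted here: take 15.1 kcal/mol off its electronic reaction energy; margin 2.0 kcal/mol. That margin comes from the steps counted, most of which lose a small molecule, and does not hold for every class: many steps that split a molecule take off about 18 kcal/mol. Set apart as this class, 242 counted steps show a median correction of -15.6 kcal/mol, with -17.3 kcal/mol to -14.8 kcal/mol for four in five; this step lies inside that range. On a further step of the class the estimate of the reaction energy in free energy is its electronic reaction energy less 15.6 kcal/mol, give or take 1.7 kcal/mol (how far that range reaches from its median); it is the correction's spread that the margin measures: how accurate the reaction energy is at this level is another matter. For this step the coarser estimate, 1.0 kcal/mol, meets the computed value to the tenth. The class's rule yields 16.1 kcal/mol less 15.6 kcal/mol, that is 0.5 kcal/mol, and leaves 0.5 kcal/mol to the computed 1.0 kcal/mol: inside the class's margin of 1.7 kcal/mol; of the two the rule by the count of molecules lands nearer.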